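In `CO[C:4]([CH2:7][C@H:1](C(F)(F)F)[CH:5]=[CH2:3])=[CH2:2]>>CO[C:4](=[CH2:7])[CH2:2][CH2:3]/[CH:5]=[CH:1]/C(F)(F)F`, one carbon-carbon bond has to be made and one has to be broken: C3-C2 forms and C1-C7 breaks. Read along the chain C3, C5, C1, C7, C4, C2, the two ends are joined and the middle comes apart. As drawn, from left to right, this step is a Cope rearrangement.

The drawn structures also demand a new placing of the double bonds. The reactant holds them at C3-C5 and C4-C2, and the product holds them at C5-C1 and C7-C4. On one side of the chain, C3-C5 drops to a single bond and C5-C1 rises to a double bond. On the other side, C4-C2 drops to a single bond and C7-C4 rises to a double bond. C1 carries the trifluoromethyl group and C4 carries the methoxy group, and both groups stay on those atoms. C1 is a stereocentre in the reactant and a member of a double bond in the product, drawn trans. Each side has two carbon-carbon double bonds and the same set of atoms.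

The geometries come from B3LYP-D3(BJ)/def2-SVP in the gas phase: the saddle point and the minima on both sides were optimised with it, and each of the other levels is a single point on those geometries. At the saddle point the reacting atoms form a ring of six atoms, and its shape is a chair. Two questions stay open. How high does the saddle point stand above the reactant, and how far does that number differ from one level to the next? What energy separates reactant and product at each level?

Unless something else is named, barriers are counted from the reactant at its lowest located minimum and given in electronic energy, in the gas phase, at B3LYP-D3(BJ)/def2-SVP. For the chair saddle point, the calculation finds a barrier of 35.2 kcal/mol in electronic energy above the reactant at its lowest located minimum at B3LYP-D3(BJ)/def2-SVP in the gas phase. The first of the single points gives a barrier of 35.1 kcal/mol in electronic energy above the reactant at its lowest located minimum at B3LYP-D3(BJ)/def2-TZVP//B3LYP-D3(BJ)/def2-SVP in the gas phase. The next level brings a barrier of 36.2 kcal/mol in electronic energy above the reactant at its lowest located minimum at PBE0-D3(BJ)/def2-SVP//B3LYP-D3(BJ)/def2-SVP in the gas phase. The remaining level yields a barrier of 41.1 kcal/mol in electronic energy above the reactant at its lowest located minimum at ωB97M-V/def2-TZVP//B3LYP-D3(BJ)/def2-SVP in the gas phase.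

The two minima at the ends of the path come next. At the level of the geometries, the step has a reaction energy of 0.0 kcal/mol in electronic energy between the reactant and the product, each at its lowest located minimum at B3LYP-D3(BJ)/def2-SVP in the gas phase. The first single point on these minima brings a reaction energy of -0.4 kcal/mol in electronic energy between the reactant and the product, each at its lowest located minimum at B3LYP-D3(BJ)/def2-TZVP//B3LYP-D3(BJ)/def2-SVP in the gas phase. The following level yields a reaction energy of 0.0 kcal/mol in electronic energy between the reactant and the product, each at its lowest located minimum at PBE0-D3(BJ)/def2-SVP//B3LYP-D3(BJ)/def2-SVP in the gas phase, and the remaining one yields a reaction energy of 0.6 kcal/mol in electronic energy between the reactant and the product, each at its lowest located minimum at ωB97M-V/def2-TZVP//B3LYP-D3(BJ)/def2-SVP in the gas phase.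

How far do the barriers lie from the value at the level of the geometries? Going from B3LYP-D3(BJ)/def2-SVP to B3LYP-D3(BJ)/def2-TZVP//B3LYP-D3(BJ)/def2-SVP, in electronic energy in the gas phase, moves the barrier, counted from the reactant at its lowest located minimum, by 0.1 kcal/mol: the two values count as about the same. Next in the same order, going from B3LYP-D3(BJ)/def2-SVP to ωB97M-V/def2-TZVP//B3LYP-D3(BJ)/def2-SVP, in electronic energy in the gas phase, raises the barrier, counted from the reactant at its lowest located minimum, by 5.9 kcal/mol.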